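`[H]/N=[C:8]1\[O:1][CH2:4][C@@H:9]1O`

Which groups sit on the reacting atoms? C8 carries a doubly bonded nitrogen with one hydrogen, C9 carries a hydroxyl group and one hydrogen, C4 is a methylene group, and O1 carries nothing beyond its two ring bonds: `[H]/N=[C:8]1\[O:1][CH2:4][C@@H:9]1O>>O[CH:9]=[CH2:4].N=[C:8]=[O:1]`. The class of this step gathers steps that start from one molecule, drawn from two public data sets and recomputed at one level, in each of which, as here, a carbon-carbon bond breaks, a carbon-oxygen bond breaks, a carbon-carbon single bond becomes a double bond and a carbon-oxygen single bond becomes a double bond. Membership goes by the changing bonds and by which of them share an atom, not by what else the molecule bears; the largest member has 9 non-hydrogen atoms.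

What is the reactant? It is `[H]/N=[C:8]1\[O:1][CH2:4][C@@H:9]1O`, a single ring of four members, one oxygen and three carbons, running O1, C8, C9, C4. C9 is its one stereocentre, as drawn.

Which bonds change? Two ring bonds break, C9-C8 and C4-O1, and these two share no atom. The other two ring bonds, C9-C4 and O1-C8, each rise to a double bond. At the saddle point the reacting atoms C8, O1, C4 and C9 form a ring of four atoms.

What does the step make? The one ring gives way to two open molecules. One is the enol `[CH2:4]=[CH:9]O`, with the hydroxyl group on C9. The other is `N=[C:8]=[O:1]`, in which C8 bears two double bonds, one to nitrogen and one to O1, and O1 is a terminal atom.

Both barriers count from the minimum at the reactant end of the path, at B3LYP-D3(BJ)/def2-SVP in the gas phase, with geometries and harmonic frequencies of that level; in this class one molecule passes through the saddle point. At absolute zero the vibrations still hold energy, the zero-point energy; its change up to the saddle point corrects the electronic barrier. This step has an electronic barrier of 46.6 kcal/mol; with zero-point energy it stands at 43.4 kcal/mol: a correction of -3.2 kcal/mol. 90 of this class's steps give a median correction of -3.1 kcal/mol; their middle four fifths span -4.0 kcal/mol to -2.4 kcal/mol; the step told here lies inside that range. With 3.1 kcal/mol taken off, the electronic barrier met the barrier with zero-point energy within 0.9 kcal/mol in at least four of five counted steps; the same serves for a further step of the class. 46.6 kcal/mol less 3.1 kcal/mol leaves 43.5 kcal/mol; computed: 43.4 kcal/mol; the gap, 0.1 kcal/mol, lies inside the margin.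

How often such an estimate holds was counted on some computed cases of the class; for further cases it may hold less often.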